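The question is which bonds change in this step, and how high its barrier is: `C[C:1]1=[C:5](C)[C@@H:7](Br)[C:9]1=O>>C[C:1](/[C:5](C)=[CH:7]/Br)=[C:9]=O`.

The reactant `C[C:1]1=[C:5](C)[C@@H:7](Br)[C:9]1=O` carries a methyl group on C1 and a methyl group on C5, and these two carbons share the double bond of the ring. C7 carries a bromine atom and a hydrogen and is a stereocentre. C9 is the carbonyl carbon, and it stands between C1 and C7. The ring has four atoms, in the order C1, C5, C7, C9. The bromine-bearing carbon is therefore bonded to the carbonyl carbon on one side and to a methyl-bearing carbon on the other.

The product `C[C:1](=[C:9]=O)/[C:5](C)=[CH:7]/Br` has no ring. Its four former ring carbons form an open chain in the order C9, C1, C5, C7. Each substituent stays on its carbon: the oxygen on C9, the methyl groups on C1 and C5, the bromine and the hydrogen on C7. Nothing enters and nothing leaves, so reactant and product are isomers.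

Comparing the two drawings bond by bond gives the changes. C9-C7 breaks, and this opens the ring. C9-C1 rises to a double bond, which completes the ketene at one end of the chain. C5-C7 rises to a double bond at the other end. C1-C5 drops to a single bond. No bond forms between atoms that were unbonded in the reactant, and the carbon-oxygen double bond stays as drawn.

Two curved arrows are enough to write this: the pair of the breaking ring bond moves to the bond between the bromine-bearing carbon and its methyl-bearing neighbour, and the pair of the ring double bond moves to the bond between the other methyl-bearing carbon and the carbonyl carbon. C7 is a stereocentre in the reactant and an alkene carbon in the product, where the bromine and C1 stand trans across C5-C7.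

Each number in a solvent rests on single points at the gas-phase geometries, in electronic energy at B3LYP-D3(BJ)/def2-SVP, and is set against the gas phase; the barrier is counted from the minimum at the reactant end of the path; up to 0.5 kcal/mol counts as about the same. The calculation gives a barrier of 26.3 kcal/mol in the gas phase. Acetonitrile raises the barrier by 1.9 kcal/mol in the conductor-like model and raises it by 2.3 kcal/mol in SMD. Toluene raises the barrier by 1.0 kcal/mol in the conductor-like model and raises it by 1.6 kcal/mol in SMD. Acetonitrile leaves the barrier 0.9 kcal/mol above where toluene leaves it, both in the conductor-like model. The charges are IAO charges. The labelled atoms are the carbons C1, C5, C7 and C9 as drawn, and at them C9-C7 breaks, C9-C1 rises to a double bond, C5-C7 rises to a double bond and C1-C5 drops to a single bond. Signs aside, the labelled atoms bear 0.21 e more charge at the transition state than at the reactant end of the path. Of every 100 of the 2,962 steps computed alike whose labelled atoms bear over 0.10 e more charge, signs aside, at the transition state, acetonitrile in the conductor-like model lowers the barrier in 71, leaves it about the same in 20 and raises it in 9: this step is one of the 9 with the higher barrier; in SMD acetonitrile raises this step's barrier.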